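Look at the two molecules before anything else. The first, `Cl[c:7]1[cH:3][cH:4][cH:8]o1`, is a five-membered ring with one oxygen; C7 and C8 both sit next to that oxygen, C7 bears a chlorine, and C8, C4 and C3 bear a hydrogen each. The second, `[CH2:6]=[C:9](Cl)C=O`, has a double bond between C6, a methylene end, and C9, which bears a chlorine and the aldehyde group. Which bonds must form? C7-C6 forms and C8-C9 forms. In the product `O=C[C@@:9]1(Cl)[CH2:6][C@@:7]2(Cl)[CH:3]=[CH:4][C@@H:8]1O2` the oxygen bridges C7 and C8, and C3-C4 rises to a double bond, while C7-C3, C4-C8 and C6-C9 drop to single bonds. The reacting atoms make a ring of six at the transition state, which is endo, with the aldehyde's carbonyl group s-cis to the C6-C9 double bond.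

How high would you put the climb from the drawings alone? The forecaster reasoned that the five-membered ring should be a reluctant partner, since it would give up the stabilisation of its cyclic pi system. It reasoned that the aldehyde group would pull electron density from the double bond and so make that partner reactive. It expected the endo, s-cis arrangement to help slightly, and it expected the substituted centres at C7 and C9 to cost something. For the reaction energy the forecaster argued that two sigma bonds replacing two pi bonds should pay well, but that the lost ring stabilisation and the oxygen bridge would take away a good part.

Now you need a convention: the level is ωB97M-V/def2-TZVP//B3LYP-D3(BJ)/def2-SVP in the gas phase and the energies are given in electronic energy, unless something else is named; a barrier is counted from the separated molecules. For this saddle point the calculation gives a 17.3 kcal/mol barrier in electronic energy above the separated molecules at ωB97M-V/def2-TZVP//B3LYP-D3(BJ)/def2-SVP in the gas phase. On the barrier, the blind forecast of 19.0 kcal/mol for the barrier in electronic energy above the separated molecules at ωB97M-V/def2-TZVP//B3LYP-D3(BJ)/def2-SVP in the gas phase lies 1.7 kcal/mol over the calculated value and counts as a hit. The product side comes out with a -15.8 kcal/mol reaction energy in electronic energy between the separate, relaxed molecules of the two sides at ωB97M-V/def2-TZVP//B3LYP-D3(BJ)/def2-SVP in the gas phase. The blind forecast of -13.0 kcal/mol for the reaction energy in electronic energy between the separate, relaxed molecules of the two sides at ωB97M-V/def2-TZVP//B3LYP-D3(BJ)/def2-SVP in the gas phase lies 2.8 kcal/mol over the calculated value.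

What happens to the same saddle point when you change the kind of energy? Step by step: going from electronic energy to electronic energy with zero-point energy at B3LYP-D3(BJ)/def2-SVP in the gas phase raises the barrier, counted from the separated molecules, by 1.1 kcal/mol. Next, going from electronic energy to enthalpy at B3LYP-D3(BJ)/def2-SVP in the gas phase moves the barrier, counted from the separated molecules, by 0.6 kcal/mol, which counts as about the same. The free energy of activation is the free-energy difference between the transition state and the starting molecules, thermal and entropic terms included, at a stated standard state. Here going from electronic energy to free energy (harmonic, 1 atm) at B3LYP-D3(BJ)/def2-SVP in the gas phase raises the barrier, counted from the separated molecules, by 14.4 kcal/mol. With the low modes treated differently, going from electronic energy to free energy (low modes after Grimme, 1 atm) at B3LYP-D3(BJ)/def2-SVP in the gas phase raises the barrier, counted from the separated molecules, by 14.9 kcal/mol. Change the standard state as well and you have a 30.3 kcal/mol barrier in free energy (low modes after Grimme, 1 M) above the separated molecules at ωB97M-V/def2-TZVP//B3LYP-D3(BJ)/def2-SVP in the gas phase.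

And what do other levels say on the same geometries? Side by side, with the saddle point and the minima on both sides kept as optimised at B3LYP-D3(BJ)/def2-SVP, the barrier in electronic energy above the separated molecules in the gas phase comes to 12.2 kcal/mol at B3LYP-D3(BJ)/def2-SVP, 15.7 kcal/mol at B3LYP-D3(BJ)/def2-TZVP, 13.9 kcal/mol at M06-2X/6-31G(d), 9.4 kcal/mol at PBE0-D3(BJ)/def2-SVP and 17.3 kcal/mol at ωB97M-V/def2-TZVP. Against the geometry's own level, set against B3LYP-D3(BJ)/def2-SVP, B3LYP-D3(BJ)/def2-TZVP//B3LYP-D3(BJ)/def2-SVP raises the barrier, counted from the separated molecules, by 3.4 kcal/mol, both in electronic energy in the gas phase. Likewise, set against B3LYP-D3(BJ)/def2-SVP, M06-2X/6-31G(d)//B3LYP-D3(BJ)/def2-SVP raises the barrier, counted from the separated molecules, by 1.6 kcal/mol, both in electronic energy in the gas phase. Finally, set against B3LYP-D3(BJ)/def2-SVP, PBE0-D3(BJ)/def2-SVP//B3LYP-D3(BJ)/def2-SVP lowers the barrier, counted from the separated molecules, by 2.8 kcal/mol, both in electronic energy in the gas phase.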